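A: Read the reactant as drawn, `[H]/N=[C:9](\N)[CH2:6][C:8](=[N:7]/[H])/[N:3]=N/[H]`. The methylene carbon C6 sits between two carbons. One is C9, which carries an amino group and an imine nitrogen. The other is C8, which carries the imine nitrogen N7 and the azo nitrogen N3.

B: And N3 is itself doubly bonded to a terminal nitrogen that holds one hydrogen. What does the product look like?

A: `[H]/N=[N+:3]([C:8](=[NH:7])[CH2-:6])\[C:9](N)=N\[H]`. The whole amidine carbon C9, with its amino group and its imine nitrogen, has moved from C6 to N3. C9-N3 forms. C6-C9 breaks.

B: So N3 now has three neighbours and is drawn with a positive charge, and C6 is left as a terminal methylene drawn with a negative charge, still attached to C8. The migrating carbon passes from one neighbour of C8 to the other.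

A: Yes, and C8 keeps N7 throughout. The drawing puts two formal charges into a molecule that had none.

B: Where were the structures found?

A: The saddle point and the minima on both sides were optimised at B3LYP-D3(BJ)/def2-SVP. Every other level is a single point on those structures.

B: Then the open questions are plain. How high is the barrier for this shift at the level of the optimisation? What does each of the other levels return for it? And by how much does each differ?

A: The convention comes before any energy: what follows is electronic energy at B3LYP-D3(BJ)/def2-SVP in the gas phase wherever nothing else is named, with each barrier counted from the minimum at the reactant end of the path. At the level of the optimisation the step has a barrier in electronic energy above the minimum at the reactant end of the path at B3LYP-D3(BJ)/def2-SVP in the gas phase that comes to 69.3 kcal/mol.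

B: Now the levels that were applied as single points, one after another.

A: The first of them returns a barrier in electronic energy above the minimum at the reactant end of the path at B3LYP/def2-SVP//B3LYP-D3(BJ)/def2-SVP in the gas phase that comes to 70.3 kcal/mol. The next level yields a barrier in electronic energy above the minimum at the reactant end of the path at M06-2X/def2-TZVP//B3LYP-D3(BJ)/def2-SVP in the gas phase that comes to 72.0 kcal/mol. From the remaining level comes a barrier in electronic energy above the minimum at the reactant end of the path at ωB97M-V/def2-TZVP//B3LYP-D3(BJ)/def2-SVP in the gas phase that comes to 73.2 kcal/mol.

B: What of the energy between the two minima?

A: At the level of the optimisation the calculation finds a reaction energy in electronic energy between the minima at the two ends of the path at B3LYP-D3(BJ)/def2-SVP in the gas phase that comes to 44.5 kcal/mol. The first of the single points has a reaction energy in electronic energy between the minima at the two ends of the path at B3LYP/def2-SVP//B3LYP-D3(BJ)/def2-SVP in the gas phase that comes to 45.5 kcal/mol. Then come a reaction energy in electronic energy between the minima at the two ends of the path at M06-2X/def2-TZVP//B3LYP-D3(BJ)/def2-SVP in the gas phase that comes to 51.4 kcal/mol and a reaction energy in electronic energy between the minima at the two ends of the path at ωB97M-V/def2-TZVP//B3LYP-D3(BJ)/def2-SVP in the gas phase that comes to 53.5 kcal/mol.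

B: That leaves the shifts of the barrier against the level of the optimisation, in the same order.

A: In electronic energy in the gas phase, the change from B3LYP-D3(BJ)/def2-SVP to M06-2X/def2-TZVP//B3LYP-D3(BJ)/def2-SVP raises the barrier, counted from the minimum at the reactant end of the path, by 2.7 kcal/mol.

B: And for the other one?

A: In electronic energy in the gas phase, the change from B3LYP-D3(BJ)/def2-SVP to ωB97M-V/def2-TZVP//B3LYP-D3(BJ)/def2-SVP raises the barrier, counted from the minimum at the reactant end of the path, by 3.9 kcal/mol.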